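A: How far does the barrier of this step depend on the level of theory?

B: Let us begin with the drawing, because the structures tell us what the levels are being asked about. The step is `[CH:5]#[N+:8][O-:1].COC[C:7](C(F)F)=[O:6]>>COC[C@@:7]1(C(F)F)[O:1][N:8]=[CH:5][O:6]1`. C5 carries a hydrogen and is triply bonded to N8. N8 bears the positive charge and is joined to O1, which bears the negative charge. C7 is a carbonyl carbon, double-bonded to O6, and its two other neighbours are a difluoromethyl group and a methoxymethyl group. On the right, C5-O6 and O1-C7 are new bonds, C5-N8 drops to a double bond, and O6-C7 drops to a single bond. The product holds a five-membered ring of C7, O1, N8, C5 and O6. The step drawn here, read from left to right, is a 1,3-dipolar cycloaddition of a nitrile oxide to a carbonyl group. At the saddle point, the reacting atoms form a ring of five atoms.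

The saddle point and the minima on both sides were optimised at B3LYP-D3(BJ)/def2-SVP, and every other level is a single point on those geometries. The level is B3LYP-D3(BJ)/def2-SVP in the gas phase and the energies are given in electronic energy, unless something else is named; a barrier is counted from the separated molecules. That leaves three questions. What does going to each other level do to the barrier? How high is the barrier at each level? And what is the reaction energy at each?

Let us take the levels one at a time, beginning with the two on another basis set. Set against B3LYP-D3(BJ)/def2-SVP, B3LYP/6-31G(d)//B3LYP-D3(BJ)/def2-SVP raises the barrier, counted from the separated molecules, by 3.0 kcal/mol, both in electronic energy in the gas phase (this shift includes the effect of dropping the dispersion correction). The second of these two brings a different result. Set against B3LYP-D3(BJ)/def2-SVP, B3LYP-D3(BJ)/6-31G(d)//B3LYP-D3(BJ)/def2-SVP lowers the barrier, counted from the separated molecules, by 2.2 kcal/mol, both in electronic energy in the gas phase. Next is a level with another functional and another basis set. Set against B3LYP-D3(BJ)/def2-SVP, M06-2X/def2-TZVP//B3LYP-D3(BJ)/def2-SVP raises the barrier, counted from the separated molecules, by 5.0 kcal/mol, both in electronic energy in the gas phase. Two levels remain, both on the basis set of the geometry's own level. Set against B3LYP-D3(BJ)/def2-SVP, PBE0-D3(BJ)/def2-SVP//B3LYP-D3(BJ)/def2-SVP moves the barrier, counted from the separated molecules, by 0.3 kcal/mol, which counts as about the same, both in electronic energy in the gas phase. The last one is a further functional. Set against B3LYP-D3(BJ)/def2-SVP, ωB97X-D/def2-SVP//B3LYP-D3(BJ)/def2-SVP raises the barrier, counted from the separated molecules, by 3.2 kcal/mol, both in electronic energy in the gas phase.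

Now the barriers themselves, with the geometry's own level at the head and the others in the order we just used. On the geometries optimised at B3LYP-D3(BJ)/def2-SVP, the saddle point's and those of the minima on both sides, the barrier in electronic energy above the separated molecules in the gas phase comes to 10.3 kcal/mol at B3LYP-D3(BJ)/def2-SVP, 13.3 kcal/mol at B3LYP/6-31G(d), 8.1 kcal/mol at B3LYP-D3(BJ)/6-31G(d), 15.3 kcal/mol at M06-2X/def2-TZVP, 10.6 kcal/mol at PBE0-D3(BJ)/def2-SVP and 13.5 kcal/mol at ωB97X-D/def2-SVP.

The reaction energies come in that same order. The reference is a reaction energy of -35.8 kcal/mol in electronic energy between the separate, relaxed molecules of the two sides at B3LYP-D3(BJ)/def2-SVP in the gas phase. Beside it stands a reaction energy of -35.5 kcal/mol in electronic energy between the separate, relaxed molecules of the two sides at B3LYP/6-31G(d)//B3LYP-D3(BJ)/def2-SVP in the gas phase. The calculation yields a reaction energy of -40.3 kcal/mol in electronic energy between the separate, relaxed molecules of the two sides at B3LYP-D3(BJ)/6-31G(d)//B3LYP-D3(BJ)/def2-SVP in the gas phase. Then comes a reaction energy of -40.6 kcal/mol in electronic energy between the separate, relaxed molecules of the two sides at M06-2X/def2-TZVP//B3LYP-D3(BJ)/def2-SVP in the gas phase. After that we have a reaction energy of -41.3 kcal/mol in electronic energy between the separate, relaxed molecules of the two sides at PBE0-D3(BJ)/def2-SVP//B3LYP-D3(BJ)/def2-SVP in the gas phase. The step closes with a reaction energy of -40.6 kcal/mol in electronic energy between the separate, relaxed molecules of the two sides at ωB97X-D/def2-SVP//B3LYP-D3(BJ)/def2-SVP in the gas phase.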